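`C1CCC([C:7](=[O:2])[SiH3:8])C1`

How far along its path does the saddle point of this step lie, and does the step go with its class?

The bonds to look at are Si8-O2 and Si8-C7, in the reaction as drawn: `C1CCC([C:7](=[O:2])[SiH3:8])C1>>C1CCC([C:7][O:2][SiH3:8])C1`. Si8-O2 forms. Si8-C7 breaks.

The step drawn here, read from left to right, is a 1,2-shift of silicon from carbon to oxygen in an acylsilane.

Let us read the two structures slowly, atom by atom. In the acylsilane `[O:2]=[C:7]([SiH3:8])C1CCCC1`, C7 is the carbonyl carbon. It has three neighbours: O2, joined to it by a double bond, then Si8, and a carbon of the ring. O2 has C7 as its one neighbour. Si8 carries three hydrogens, and C7 is the one other atom bonded to it, so the silicon group here is the plain silyl group, with no carbon substituent of its own.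

Now look at the ring. It has five carbon atoms: four methylene groups and one methine carbon that bears a single hydrogen. That methine carbon is the neighbour of C7, so the group on the carbonyl carbon is a cyclopentyl group. The ring carries nothing else, and no further substituent stands on the reacting atoms or next to them.

Turn to the product `[SiH3:8][O:2][C:7]C1CCCC1`. Si8 keeps its three hydrogens, and its fourth bond runs to O2. Si8-C7 is lost, and Si8-O2 is the new bond. C7-O2 drops to a single bond. O2 therefore has two neighbours, Si8 and C7. C7 also has two neighbours, O2 and the methine carbon, and the drawing gives it no hydrogen and no third bond. It is a carbene carbon, with a silyloxy group and the cyclopentyl group as its two substituents.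

Neither structure carries a formal charge. Every atom on the left is there on the right, and the step involves one molecule, with no partner. The ring is the same on both sides, and so are the three silicon-hydrogen bonds. The whole change sits on three atoms: C7, O2 and Si8.

Counted from the minimum at the reactant end of the path, the energies are electronic, at B3LYP-D3(BJ)/def2-SVP in the gas phase; how far a bond has come is measured by the share made of its change in Wiberg bond order from end to end of the path.

This step's barrier is 37.0 kcal/mol and its reaction energy +34.5 kcal/mol.

The saddle point in numbers: Si8-O2 1.81 Å (bond order 0.47) and Si8-C7 2.07 Å (bond order 0.46).

On the mean the two forming and breaking bonds have come 59% of their way at the saddle point; the 50 steps of its class computed alike show a median of 56%, eight of ten between 50% and 62%: this step lies inside that span.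

Of these steps the half with a reaction energy of +32.5 kcal/mol or under has its saddle points at a median of 51%, the other half at 58%: in this class the bonds have come less far at the saddle points of the less uphill steps; this step is of the more uphill half.

Beside two other classes computed alike, from the most downhill on, each with its median reaction energy and the median of how far the bonds have come at its saddle points: a 1,3-dipolar cycloaddition of a sulfine (a thiocarbonyl oxide) to an alkyne, 633 steps: -56.9 kcal/mol, 30%; a [4+2] cycloaddition of an alpha-oxoketene with a carbonyl compound to a 1,3-dioxin-4-one, 136 steps: -22.6 kcal/mol, 24%; this step's class, 50 steps: +32.5 kcal/mol, 56%.

In this step's class the bonds have come within 6 points of the class's median in eight of ten or more of the steps: so much to allow for on a next step of the class; less far the less uphill that next step is. With the geometries unchanged, a better level, ωB97M-V/def2-TZVP, gives this step a barrier of 29.7 kcal/mol and a reaction energy of +27.6 kcal/mol. At ωB97M-V/def2-TZVP the median reaction energy for this step's class would be about +26 kcal/mol in place of +32.5 kcal/mol. At ωB97M-V/def2-TZVP the median reaction energy for the 1,3-dipolar cycloaddition of a sulfine to an alkyne would be about -49 kcal/mol in place of -56.9 kcal/mol.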